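`C/[C:5](=[CH:7]/[C:8](C(F)(F)F)=[O:9])[O:2][C:1](=O)c1ccoc1>>C[C:5](/[CH:7]=[C:8](/C(F)(F)F)[O:9][C:1](=O)c1ccoc1)=[O:2]`

`C/[C:5](=[CH:7]/[C:8](C(F)(F)F)=[O:9])[O:2][C:1](=O)c1ccccc1F>>C[C:5](/[CH:7]=[C:8](/C(F)(F)F)[O:9][C:1](=O)c1ccccc1F)=[O:2]`

Read from left to right, both reactions drawn here are of one class: each is a 1,5-shift of an acyl group between the two oxygens of an enol ester of a 1,3-dicarbonyl compound.

The single change between the two structures lies in the ring on the acyl carbon C1: the 3-furyl member carries a 3-furyl group there, the 2-fluorophenyl member a 2-fluorophenyl group. The furan ring has five atoms, one of them oxygen. In the 3-furyl member, C1 is bonded to a ring carbon, and one further ring carbon lies between that atom and the ring oxygen. In the 2-fluorophenyl member, the fluorine stands on the ring carbon next to the one bonded to C1. The rest is drawn alike in both reactants. C1 bears a carbonyl oxygen and is bonded through O2 to C5. C5 also carries a methyl group and is joined by a double bond to C7, which bears one hydrogen. C7 is bonded to C8, a ketone carbon with the carbonyl oxygen O9 and a trifluoromethyl group. In both reactions O9-C1 forms and O2-C1 breaks. In the chain between the two oxygens, C5-O2 rises to a double bond, C7-C5 drops to a single bond, C8-C7 rises to a double bond and O9-C8 drops to a single bond. The changed group sits directly on C1, the atom that gains one bond and loses another. Each product is again an ester, now of O9 on C8, which carries the trifluoromethyl group and a double bond to C7; C5 is a ketone carbon bearing the methyl group and O2.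

The numbers compared are electronic energies at B3LYP-D3(BJ)/def2-SVP; the two barriers have one kind of zero: the reactant at its lowest located minimum; which barrier is the lower is said only for gaps over 1.0 kcal/mol; both media are asked on one set of geometries, optimised in the gas phase. In the gas phase, the 3-furyl member has a barrier of 16.9 kcal/mol and the 2-fluorophenyl member one of 13.8 kcal/mol; the 2-fluorophenyl member's is the lower by 3.1 kcal/mol. For the 3-furyl member the barrier in a conductor-like polarizable continuum model of acetonitrile is 18.1 kcal/mol, for the 2-fluorophenyl member it is 14.7 kcal/mol: the 2-fluorophenyl member has the lower one, by 3.4 kcal/mol. Between the gas phase and the conductor-like model of acetonitrile the two barriers move by +1.2 kcal/mol (the 3-furyl member) and +0.9 kcal/mol (the 2-fluorophenyl member); the gap between the two, counted as the 2-fluorophenyl member's barrier less the 3-furyl member's, changes from -3.1 kcal/mol to -3.4 kcal/mol, by 0.3 kcal/mol. With 311 pairs of 235 reactions of this class counted, by size, the median move is 0.5 kcal/mol for a barrier and 0.3 kcal/mol for a gap, and eight gaps of ten move by 0.8 kcal/mol or less; the order that is called in the gas phase, in 175 pairs, stands in the conductor-like model of acetonitrile in 149, is turned round in none and is too close to call in 26; this pair is among those counted. If a further pair of this class is in question, the estimate of the gap in the conductor-like model of acetonitrile is the gap in the gas phase, to within 0.8 kcal/mol in eight cases of ten; a barrier by itself moves by 0.5 kcal/mol in the median, more than a gap (0.3 kcal/mol) but less than twice as far; these numbers leave aside how near the continuum model comes to the truth. With 0.3 kcal/mol, the move of this pair's gap lies within the 0.8 kcal/mol that eight of ten keep; and the order stands: the lower barrier is the 2-fluorophenyl member's in the gas phase and in the conductor-like model of acetonitrile.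

How often such an estimate holds was counted on some computed cases of the class; for further cases it may hold less often.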